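The bonds to be made and broken can be read off the labelled reaction `C[CH:7]=[N+:6]=[N-:5].C/[CH:4]=[N:9]/c1ccc(F)cc1>>C[C@H:7]1[N:6]=[N:5][N:9](c2ccc(F)cc2)[C@H:4]1C`. As drawn, from left to right, this step is a 1,3-dipolar cycloaddition of a diazo compound to an imine.

Two bonds have to be made: C7-C4, which joins two carbons, and N5-N9, which joins two nitrogens. No bond breaks outright. C7-N6 drops to a single bond, and C4-N9 drops to a single bond. The link between N6 and N5 is drawn as a double bond on both sides of the arrow.

The diazo compound is diazoethane, with a chain that runs from C7 through N6 to N5. C7 carries one methyl group and one hydrogen and is double-bonded to N6. N6 bears a formal positive charge, and the terminal N5 bears a formal negative charge. In the imine, C4 also carries one methyl group and one hydrogen, and it is double-bonded to N9. N9 carries a phenyl ring with a fluorine para to the nitrogen. Neither methyl group has a bond that changes, and neither has the aryl ring. The carbon end of the diazo compound, C7, meets the imine carbon C4, and its terminal nitrogen N5 meets the imine nitrogen N9.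

At the saddle point of this step, the reacting atoms form a ring of five atoms.

The product is neutral and holds a new five-membered ring, closed by C7-C4 and N5-N9. C7 and C4 are drawn as stereocentres, and N9 now bears the aryl ring and two ring bonds.

Barriers from the separated molecules, in electronic energy, in the gas phase, on geometries optimised at B3LYP-D3(BJ)/def2-SVP. At B3LYP-D3(BJ)/def2-SVP this step's barrier is 12.3 kcal/mol, at B3LYP-D3(BJ)/def2-TZVP 14.9 kcal/mol: a move by +2.6 kcal/mol. In its class, 54 steps computed alike, the same change comes to +3.3 kcal/mol in the median and to between +2.3 kcal/mol and +4.9 kcal/mol in eight of ten: this step lies inside that span. What to allow for on a next step of this class computed alike: 1.6 kcal/mol around the barrier at B3LYP-D3(BJ)/def2-SVP with the class's median added, as in eight of ten or more of these steps. For this step too the sum came within the allowance: 15.6 kcal/mol, 0.7 kcal/mol from its barrier at B3LYP-D3(BJ)/def2-TZVP; without the median added the miss is 2.6 kcal/mol; this step is itself among the 54 steps counted.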